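In `C1CC1[N+:3](=[CH2:2])[O-:5].C/[N:8]=[CH:6]/CCC#N>>C[N:8]1[O:5][N:3](C2CC2)[CH2:2][C@H:6]1CCC#N`, the bonds to be made are C2-C6 and O5-N8, and none breaks outright: C2-N3 drops to a single bond, and C6-N8 drops to a single bond. The step drawn here, read from left to right, is a 1,3-dipolar cycloaddition of a nitrone to an imine. This way round is one of two ways in which these two partners could add; calculation alone does not settle which way such partners take in an experiment. The nitrone `C1CC1[N+:3](=[CH2:2])[O-:5]` has C2 as its methylene end, doubly bonded to N3; N3 carries the cyclopropyl group and a formal positive charge, and O5 carries a formal negative charge. The imine `C/[N:8]=[CH:6]/CCC#N` has a methyl group on N8, while C6 bears one hydrogen and a two-carbon chain that ends in the cyano group. In the product `C[N:8]1[O:5][N:3](C2CC2)[CH2:2][C@H:6]1CCC#N`, a five-membered ring is new, made up of N8, O5, N3, C2 and C6. O5 now links N3 to N8, both formal charges are gone, and C6 is a stereocentre drawn in one configuration. In this class two molecules meet at the saddle point; level, geometries and harmonic frequencies: B3LYP-D3(BJ)/def2-SVP, gas phase; both barriers count from the separated molecules. The zero-point energy is the vibrational energy left at absolute zero; the saddle point's share less the starting point's is added to the electronic barrier. With zero-point energy the barrier of this step reads 16.5 kcal/mol, in electronic energy 14.8 kcal/mol: they differ by the correction, +1.7 kcal/mol. In the 65 steps counted for this class the median correction is +2.0 kcal/mol, four in five from +1.6 kcal/mol to +2.2 kcal/mol; this step's correction lies inside that range. With 2.0 kcal/mol added, the electronic barrier met the barrier with zero-point energy within 0.4 kcal/mol in at least four of five counted steps; the same serves for a further step of the class. The rule's answer for this step is 16.8 kcal/mol, the calculated barrier 16.5 kcal/mol; they part by 0.3 kcal/mol: inside the margin.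

How often such an estimate holds was counted on some computed cases of the class; for further cases it may hold less often.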